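Study note on this step, groups as drawn: `C[C:2]#[N+:8][CH-:3]/[C:5](C)=[N:1]/c1ccncc1>>C[c:2]1[n:8][cH:3][c:5](C)[n:1]1-c1ccncc1`. On the left, a methyl group sits on C2 and a second methyl group sits on C5. N1 carries a pyridine ring, attached through the ring carbon opposite the pyridine nitrogen, and C3 bears one hydrogen. The step drawn here, read from left to right, is a ring closure of a C-imidoyl nitrile ylide to an imidazole.

Now the reactant itself: an open chain running C2, N8, C3, C5, N1, with the methyl groups and the pyridine ring hanging off it. C2 is joined to N8 by a triple bond, and N8 carries the formal plus charge. C3 is joined to N8 and to C5 by single bonds and carries the formal minus charge, so the two formal charges stand on neighbouring atoms. C5 is joined to N1 by a double bond. The two ends of the chain are C2 and N1, and neither is bonded to the other yet.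

One bond forms: C2-N1, which closes the chain on itself. Nothing breaks. Three bonds change order, read with the product written in localised bonds: C3-C5 rises to a double bond, C5-N1 drops to a single bond, and C2-N8 goes from a triple bond to a double bond. The bonds of the pyridine ring and both methyl groups stay as they are in the drawing.

New in the product is a five-membered imidazole ring with no formal charge left on it, and N1 now bears C2, C5 and the pyridine ring.

Counted from the reactant at its lowest located minimum: electronic energies, gas phase, geometries from B3LYP-D3(BJ)/def2-SVP throughout. From B3LYP-D3(BJ)/def2-SVP to B3LYP-D3(BJ)/def2-TZVP this step's barrier goes from 1.2 kcal/mol to 1.6 kcal/mol: by +0.4 kcal/mol. For that change the class's median is +0.4 kcal/mol over 42 steps computed alike; eight of ten lie between -0.1 kcal/mol and +0.7 kcal/mol; this step lies inside that span. The class's median move, +0.4 kcal/mol, is small: what counts on a next step of this class computed alike is the allowance: the barrier at B3LYP-D3(BJ)/def2-SVP with the median added came within 0.5 kcal/mol of the barrier at B3LYP-D3(BJ)/def2-TZVP in eight of ten or more of these steps. For this step the sum is 1.6 kcal/mol and the barrier at B3LYP-D3(BJ)/def2-TZVP 1.6 kcal/mol: 0.0 kcal/mol apart, within the allowance; with nothing added the two barriers lie 0.4 kcal/mol apart; this step is one of the 42 steps counted.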